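In `O=[c:3]1[o:8][c:6](-c2cccc(-c3cccnc3)c2)[n:5][s:7]1>>O=[C:3]=[O:8].c1cncc(-c2cccc([C:6]#[N+:5][S-:7])c2)c1` the bonds that have to be broken are C6-O8 and S7-C3. The step drawn here, read from left to right, is a loss of carbon dioxide from a 1,3,4-oxathiazol-2-one to a nitrile sulfide. The left side holds one molecule, `O=[c:3]1[o:8][c:6](-c2cccc(-c3cccnc3)c2)[n:5][s:7]1`, built on a five-membered ring whose members run C3, O8, C6, N5, S7 and back to C3. C3 is a carbonyl carbon, with an oxygen outside the ring joined to it by a double bond. C6 bears a phenyl ring, and that phenyl ring carries a pyridyl group at its meta position. The reactant as drawn carries no formal charge, and N5 and S7 bear no substituent. The two broken bonds share no atom; each joins a ring carbon to a ring heteroatom, oxygen at C6 and sulfur at C3. Cutting them divides the ring atoms into two sets: C3 with O8, and C6 with N5 and S7. Between atoms that stand unbonded on the left, no new bond appears on the right. The right side holds two molecules. One, `O=[C:3]=[O:8]`, is carbon dioxide, made up of C3, O8 and the carbonyl oxygen. C3-O8 rises to a double bond. The other, `[S-:7][N+:5]#[C:6]c1cccc(-c2cccnc2)c1`, is the nitrile sulfide, an open chain of C6, N5 and S7 with S7 at its end. C6-N5 rises to a triple bond. N5 carries a formal positive charge and S7 a formal negative charge. The geometries, the harmonic frequencies and the energies all come from one level, B3LYP-D3(BJ)/def2-SVP in the gas phase; in this class one molecule becomes two; the two reaction energies told here are taken between the separate, relaxed molecules of the two sides, as the product side's energy less the reactant side's; 298.15 K, every species an ideal gas at 1 atm. This step's reaction energy is 14.8 kcal/mol in electronic energy and 0.7 kcal/mol in free energy: a correction of -14.1 kcal/mol. -12.8 kcal/mol is the entropy term by itself: splitting one molecule into two trades vibration for translation and rotation; zero-point energy and thermal enthalpy make up the other -1.3 kcal/mol of the correction. Across all classes, over 8,144 computed steps in which one molecule becomes two (none larger than 24 non-hydrogen atoms), -15.1 kcal/mol is the median correction, and from -17.1 kcal/mol to -13.3 kcal/mol lie four in five; for a step whose class is not counted, that gives: electronic reaction energy less 15.1 kcal/mol, margin 2.0 kcal/mol. The margin is too narrow for some kinds of splitting, though, which take off about 18 kcal/mol. The 261 steps counted for this class have their median correction at -14.0 kcal/mol, and four in five of the corrections lie between -14.4 kcal/mol and -13.8 kcal/mol; the step told here stands inside that range. For a further step of the class: take 14.0 kcal/mol off its electronic reaction energy to obtain the one in free energy; margin 0.4 kcal/mol, as far as that range reaches from the median; the two margins come from how far the corrections scatter; the error of the level itself is in neither. On this step the coarser rule gives -0.3 kcal/mol against 0.7 kcal/mol computed: 1.0 kcal/mol apart, inside the coarser rule's margin of 2.0 kcal/mol. With the class's median instead, 14.8 kcal/mol less 14.0 kcal/mol makes 0.8 kcal/mol, 0.1 kcal/mol away from the computed 0.7 kcal/mol, inside the class's margin of 0.4 kcal/mol; on this step the class's rule is the closer of the two.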